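On the board we draw `N[C:13]1(O)[C:8](=O)[O:4][CH2:7]1>>N[C:13](O)=[CH2:7].O=[C:8]=[O:4]` and, beside it, `C[C:10](=[CH2:6])[N+:11]([O-:14])=[CH2:12]>>C[C:10]#[CH:6].[OH:14][N:11]=[CH2:12]`. Between the four-membered lactone that loses carbon dioxide and the nitrone that comes apart into propyne and an oxime, which one has the higher barrier, and does the answer stay the same from electronic energy through to free energy?

We begin with the lactone, `N[C:13]1(O)[C:8](=O)[O:4][CH2:7]1`, and read it atom by atom. The ring has four atoms, and going round it we meet C13, C8, O4 and C7, with C7 joined back to C13. C8 carries a carbonyl oxygen and O4 stands next to it, which is the ester linkage that makes the ring a lactone. C13 carries two groups outside the ring, an amino group and a hydroxy group, both on the one carbon. C7 is a plain methylene. Counting bonds to hydrogen, we find two on the nitrogen, one on the hydroxy oxygen and two on C7: five in all.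

Now we follow the arrow. Two bonds of the ring break, C13-C8 and C7-O4. They are opposite edges of the ring and share no atom, so the ring comes apart into two fragments, one holding C13 and C7, the other holding C8 and O4. C13-C7 rises to a double bond, with the amino and hydroxy groups still on C13 and both hydrogens still on C7. That fragment is the alkene `N[C:13](O)=[CH2:7]`, which bears its two groups on one carbon. C8-O4 rises to a double bond as well, and with the carbonyl oxygen still on C8 the second fragment is carbon dioxide, `O=[C:8]=[O:4]`. Every bond to hydrogen on the left is there again on the right, and no hydrogen changes its partner. What is new at the end is a carbon-carbon double bond and a free molecule of carbon dioxide; the ring is gone.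

Now the nitrone, `C[C:10](=[CH2:6])[N+:11]([O-:14])=[CH2:12]`. There is no ring here. N11 carries a formal plus charge and O14, bonded to it, a formal minus charge. N11 is double-bonded to C12, a methylene end, and its third neighbour is C10. C10 is an alkene carbon: it bears a methyl group and is double-bonded to C6. C6 carries two hydrogens, and one of them is named H6. Counting bonds to hydrogen again, we find three on the methyl group, two on C6 and two on C12: seven in all.

Back to the arrow, then. C10-N11 breaks, and the three-carbon unit parts from the nitrogen. C6-H6 breaks too, and O14-H6 forms, so H6 ends on oxygen where it began on carbon. Two atoms stand between C6 and O14 in the drawing, C10 and N11. C10-C6 rises to a triple bond, with the methyl group still on C10 and one hydrogen still on C6, and there is propyne, `C[C:10]#[CH:6]`. The other fragment holds C12, N11, O14 and H6: it is the oxime of formaldehyde, `[OH:14][N:11]=[CH2:12]`, with a hydroxy group on N11. The formal charges on N11 and O14 are gone on the right, where both products are neutral.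

Now we look across the two drawings. In each of them one molecule stands on the left of the arrow and two stand on the right. In each, two bonds break. The lactone has no bond that forms, and the two bonds that rise to double bonds were already there as single bonds. The nitrone has one bond that forms, and it ends at a hydrogen. The lactone has a ring and carries no formal charge; the nitrone has no ring and carries two. Counting heavy atoms, we find seven in the lactone and six in the nitrone. The nitrogen of the lactone is a bystander on the alkene side; the nitrogen of the nitrone stands at one end of a bond that breaks. Each product side has a new multiple bond between carbons, a double bond in the lactone's case and a triple bond in the nitrone's. Laying the two drawings side by side, we note that one or more of the bonds that form or break in the second reaction end at a hydrogen atom, in the first reaction none does; both start from one molecule and end as more than one; the two are paired because their electronic barriers lie within 5.0 kcal/mol, their heavy atoms within three, they share no molecule and are not of one class.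

We now have every labelled atom on the board and a count of the bonds to hydrogen in each starting molecule. All barriers here stand at ωB97M-V/def2-TZVP on geometries from B3LYP-D3(BJ)/def2-SVP in the gas phase; each barrier is counted from the minimum at the reactant end of the path. A frequency calculation at B3LYP-D3(BJ)/def2-SVP gives the zero-point and thermal terms; the temperature is 298.15 K. We take the lactone with its two breaking ring bonds, then the nitrone with its travelling hydrogen. From electronic energy to free energy, the first reaction's barrier in kcal/mol reads 44.2 (electronic energy), 41.7 (zero-point energy added), 41.8 (enthalpy), 41.5 (free energy, harmonic, 1 atm), 41.6 (free energy, low modes after Grimme, 1 M). For the second reaction, in kcal/mol: 45.3 in electronic energy, 40.8 with zero-point energy, 41.1 as an enthalpy, 40.7 as a free energy (harmonic, 1 atm), 40.4 as a free energy (low modes after Grimme, 1 M).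

On the left of each arrow stands one molecule, the lactone in one drawing and the nitrone in the other. From 1 atm to 1 M neither free-energy barrier moves: in each reaction one species becomes one saddle point. The low modes' treatment after Grimme moves the first reaction's barrier by +0.1 and the second's by -0.3 kcal/mol in the last step, apart from the standard state. The second reaction's barrier is the higher by 1.1 kcal/mol in electronic energy and the lower by 1.2 kcal/mol in free energy (low modes after Grimme, 1 M): the two have changed places. Zero-point energy gives +2.0, the step to enthalpy -0.2, the step to free energy +0.1 and the last step +0.4 kcal/mol to the first reaction's barrier less the second's: in sum +2.3 kcal/mol, from -1.1 kcal/mol in electronic energy to +1.2 kcal/mol in free energy (low modes after Grimme, 1 M); a plus raises the first reaction's barrier against the second's. No other step moves the gap as far as zero-point energy does; among pairs of this kind (a hydrogen at the changing bonds in one reaction alone; both from one molecule to more than one) drawn as this one is, computed alike, in which one step leads at all, it is that step in 81 of every 100. Adding zero-point energy moves the second reaction's barrier by -4.5 and the first reaction's by -2.5 kcal/mol: the second reaction's step is the lower by 2.0 kcal/mol.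

C6-H6 sits at the methylene end of the nitrone's alkene, on the carbon joined by the double bond to C10. The first reaction has five modes above 2,500 cm-1 in the reactant and five at the saddle point; the second has seven and six; in both the first count equals the number of bonds to hydrogen atoms; C6-H6, the one bond to hydrogen that breaks in the second reaction, stands beside one such mode that is missing at its saddle point; the first reaction has no bond to hydrogen that breaks and keeps every such mode. The drawings' bonds to hydrogen have their stretches on one side, and everything else stands on the other: the modes above 2,500 cm-1 move the first reaction's barrier by +0.2 and the second's by -4.8 kcal/mol: the second reaction's part is the lower by 5.0 kcal/mol; all other modes together move the first's by -2.7 and the second's by +0.3 kcal/mol. Our pair has its one moving hydrogen, H6, in the nitrone, and as in 82 of 100 pairs of this kind, the reaction with a hydrogen among the atoms whose bonds form or break has the lower zero-point step; this share is counted over all pairs of the kind, and asks only which zero-point step is the lower. In the second reaction one stretch of a bond to hydrogen, a mode above 2,500 cm-1, is there in the reactant and not at the saddle point: that of the bond that breaks; its zero-point energy comes off the barrier; the modes above 2,500 cm-1 put 5.0 kcal/mol between the two zero-point steps, and all other modes together take back 3.0 kcal/mol of it.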